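Right, structures. `C/[N:1]=[N+:5](\C)[N-:7]c1ccccc1.FC(F)(F)[C:8]#[CH:4]>>C[N:1]1[N:5](C)[N:7](c2ccccc2)[CH:4]=[C:8]1C(F)(F)F` I read the left side atom by atom. N1 carries a methyl group and is drawn double-bonded to N5. N5 carries the second methyl group and the formal plus charge. N7 carries the formal minus charge and a phenyl ring. That makes a chain of three nitrogens, and its two ends are N1 and N7. Now the other partner. C8 bears the trifluoromethyl group. C4 bears a hydrogen. C8 and C4 are joined by a triple bond.

As drawn, from left to right, this step is a 1,3-dipolar cycloaddition of an azimine to an alkyne.

Now the right side. I walk round the ring: N1, N5, N7, C4, C8, and back to N1. That ring has five atoms. N1-C8 is a new bond. N7-C4 is a new bond. Two bonds form, one at each end of the chain. N1 still has its methyl group and is now bonded to the carbon with the trifluoromethyl group. N7 still has its phenyl ring and is now bonded to the carbon with the hydrogen. N1-N5 drops to a single bond. C8-C4 is drawn as a double bond on the right and as a triple bond on the left. The right side carries no formal charges. I fix that picture and move on to the path.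

For the numbers, energies are given in electronic energy at B3LYP-D3(BJ)/def2-SVP in the gas phase, unless something else is named, and a barrier is counted from the complex of the two partners. For the bonds, by bond order is meant the Wiberg bond order in the IAO basis.

I take N1-C8 and N7-C4 as my two gauges. 3% into the stretch of the path in which the bonds change, the electronic energy at B3LYP-D3(BJ)/def2-SVP in the gas phase stands at 7.0 kcal/mol above the complex of the two partners; N1-C8 is 2.58 Å long (bond order 0.07), N7-C4 is 2.60 Å long (0.06).

How high is the barrier? The calculation gives a 15.8 kcal/mol barrier in electronic energy above the complex of the two partners at B3LYP-D3(BJ)/def2-SVP in the gas phase. Right beside it stands a 17.0 kcal/mol barrier in electronic energy above the complex of the two partners at ωB97M-V/def2-TZVP//B3LYP-D3(BJ)/def2-SVP in the gas phase.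

Where does the transition state lie? The transition state comes at 44% of the stretch of the path in which the bonds change, and judged by how far the bond changes have come, the transition state is early.

Do N1-C8 and N7-C4 change together or one after the other? Along the path N7-C4 and N1-C8 change together.

At the transition state, which of the two has come further? N1-C8 and N7-C4 are about equally far along at the transition state.

How many stages does the path have? The path has a single stage.

Back to my gauges, N1-C8 and N7-C4. 98% into the stretch of the path in which the bonds change, the electronic energy at B3LYP-D3(BJ)/def2-SVP in the gas phase stands at 31.6 kcal/mol below the complex of the two partners; N1-C8 is 1.48 Å long (bond order 1.04), N7-C4 is 1.50 Å long (0.98). At 98% of that stretch the path is not yet at its end: the energy there lies 15.6 kcal/mol above the minimum at the product end of the path. In the calculation, the step as drawn has a -47.2 kcal/mol reaction energy in electronic energy between the minima at the two ends of the path at B3LYP-D3(BJ)/def2-SVP in the gas phase.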